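What happens when a borane with three methyl groups meets this acid?

The drawing is the place to begin: `C[B:9](C)[CH3:8].[O:3]=[CH:7][OH:2]>>[CH4:8].C[B:9](C)[O:3][CH:7]=[O:2]`. B9 carries three methyl groups, and C8 is one of them. C7 carries one hydrogen, O3 by a double bond and O2 by a single bond, and O2 carries H2.

As drawn, from left to right, this step is a protonolysis of a carbon-boron bond by a carboxylic acid through a six-membered ring.

Compare the two sides of the drawing. B9-O3 forms and C8-H2 forms, while B9-C8 breaks and H2-O2 breaks. On the right, C8 and H2 stand joined in methane, two methyl groups stay on B9, and O3 is bound to B9. As drawn, O2-C7 rises to a double bond and C7-O3 drops to a single bond.

What would one expect from the structures alone? The forecaster pictured O3 binding to B9 while H2 crosses the ring from O2 to C8. The forecaster reasoned that C8 would be a weak base until O3 had bonded to B9 to a fair degree. It expected H2-O2 to be well stretched before C8-H2 was substantially made. The forecaster thought that the hydrogen would lie roughly midway between O2 and C8 at the transition state. It concluded that the transition state would be central overall. It assumed that no adduct of the two molecules would survive as a separate minimum, so the path should run in one continuous stage through a single transition state. The forecaster judged that such a step would run readily on mild heating, and it inferred a barrier from that.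

Now follow the path from the reactant end. For the energies, what follows is electronic energy at B3LYP-D3(BJ)/def2-SVP in the gas phase wherever nothing else is named, with each barrier counted from the complex of the two partners. For the bonds, charges are IAO charges and bond orders are Wiberg bond orders in the IAO basis.

Take B9-O3 and C8-H2 and keep your eye on them: 1% into the stretch of the path in which the bonds change, the electronic energy at B3LYP-D3(BJ)/def2-SVP in the gas phase stands at 0.5 kcal/mol above the complex of the two partners; B9-O3 is 1.78 Å long (bond order 0.49), C8-H2 is 1.95 Å long (0.04), B9-C8 is 1.63 Å long (0.95), H2-O2 is 0.99 Å long (0.76).

Where does the transition state lie? The transition state comes at 39% of the stretch of the path in which the bonds change.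

Stay with B9-C8 and H2-O2 at that same place: 39% into the stretch of the path in which the bonds change, the electronic energy at B3LYP-D3(BJ)/def2-SVP in the gas phase stands at 13.0 kcal/mol above the complex of the two partners; B9-O3 is 1.57 Å long (bond order 0.72), C8-H2 is 1.36 Å long (0.36), B9-C8 is 1.84 Å long (0.62), H2-O2 is 1.27 Å long (0.39).

How high is the climb? The calculation gives a barrier in electronic energy above the complex of the two partners at ωB97M-V/def2-TZVP//B3LYP-D3(BJ)/def2-SVP in the gas phase that comes to 13.7 kcal/mol. The path itself has a barrier in electronic energy above the complex of the two partners at B3LYP-D3(BJ)/def2-SVP in the gas phase that comes to 13.0 kcal/mol. The blind forecast of 22.0 kcal/mol for the barrier in electronic energy above the complex of the two partners at B3LYP-D3(BJ)/def2-SVP in the gas phase was 9.0 kcal/mol too high.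

How far have the bonds come at the transition state? The blind forecast that the transition state would be central holds: judged by how far the bond changes have come at the transition state, 43% on average (under 40% early, over 60% late), the transition state is central; the per cent of the stretch says where it lies on the way, which is another measure.

Do the bonds change together or one after the other? The blind forecast that H2-O2 would change before C8-H2 along the path does not hold: along the path H2-O2 and C8-H2 change together. The forecast that the path would run in one stage holds: along the path the bonds change in one stage.

Finally, the point at 39% of the stretch of the path in which the bonds change is not the path's end: its energy stands 37.2 kcal/mol above the minimum at the product end of the path. The step comes with a reaction energy in electronic energy between the minima at the two ends of the path at B3LYP-D3(BJ)/def2-SVP in the gas phase that comes to -24.2 kcal/mol.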